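Which bonds have to be made and broken in `C=[C:5](/[C:8](O)=[CH:7]\N)[CH2:4][NH2:6]>>[NH:6]=[CH2:4].C=[C:5]=[C:8](O)[CH2:7]N`, with C7-H6 to make and N6-H6 and C4-C5 to break? In this step a carbon-hydrogen bond forms, a carbon-carbon bond breaks, a hydrogen-nitrogen bond breaks, a carbon-carbon single bond becomes a double bond, a carbon-nitrogen single bond becomes a double bond and a carbon-carbon double bond becomes a single bond; the steps of its class, steps that start from one molecule, taken from two public data sets and computed anew, all share this pattern of bonds between the same elements. For the class it counts which bonds change and which of them share an atom, nothing else in the molecule; no member has more than 10 non-hydrogen atoms.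

What does the reactant carry at these atoms? C4 is a methylene carbon that holds the amino nitrogen N6 and is joined to C5. C5 carries a terminal methylene through a double bond and is joined by a single bond to C8. C8 bears a hydroxyl group and stands in a double bond to C7. C7 bears an amino group and one hydrogen. N6 carries two hydrogens, and H6 is one of them.

Where does H6 go, and what becomes of the chain? H6 passes from N6 to C7. C4-C5 breaks, and C4 leaves with N6. C4-N6 rises to a double bond, C8-C5 rises to a double bond, and C8-C7 drops to a single bond.

What shape do the reacting atoms take? At the saddle point they form a ring of six atoms.

What comes out? One product is the imine `[CH2:4]=[NH:6]`, with C4 as a methylene carbon and N6 holding one hydrogen. The other, `C=[C:5]=[C:8](O)[CH2:7]N`, has C5 doubly bonded to both its neighbours, the terminal methylene carbon and C8, and C7 now bears two hydrogens beside its amino group.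

Counted from the minimum at the reactant end of the path: electronic energies, gas phase, geometries from B3LYP-D3(BJ)/def2-SVP throughout.

At M06-2X/def2-TZVP this step's barrier is 65.4 kcal/mol, at ωB97M-V/def2-TZVP 64.8 kcal/mol: a move by -0.6 kcal/mol. Of its class 62 steps are computed alike: for them that move has a median of +1.4 kcal/mol, and eight of ten lie between -0.2 kcal/mol and +2.1 kcal/mol: this step lies under the lower end of that span. Here the allowance outweighs the class's median move, +1.4 kcal/mol; for a next step computed alike expect the barrier at ωB97M-V/def2-TZVP within 1.6 kcal/mol of its barrier at M06-2X/def2-TZVP plus the class's median: in the class itself that held for eight of ten or more of the steps. With nothing added this step's barriers at M06-2X/def2-TZVP and at ωB97M-V/def2-TZVP lie 0.6 kcal/mol apart; the sum with the median, 66.8 kcal/mol, is 2.0 kcal/mol off, outside the allowance; for this one step adding the median widens the miss. This step is one of the 62 steps counted.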